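Two bonds have to break in `COC(=O)[C@@:1]12[C@H](C)[C@@H]([N+](=O)[O-])[C@@H:2]([CH:3]=[CH:4]1)[O:7][C:6]2=O>>COC(=O)[C:1]1=[CH:4][CH:3]=[CH:2][C@H]([N+](=O)[O-])[C@H]1C.O=[C:6]=[O:7]`: C1-C6 and C2-O7. No bond has to be made between atoms that start out unbonded. As drawn, from left to right, this step is a retro-Diels-Alder loss of carbon dioxide from the bicyclic adduct of a 2-pyrone and an alkene.

Reading the drawing, C1 carries the ester group and is bonded to the carbon bearing the methyl group, while C2 is bonded to the carbon bearing the nitro group. C6 and O7 make up a two-atom bridge between C1 and C2, and C3 and C4 make up another. The bridge of C6 and O7 leaves as carbon dioxide, and O7-C6 rises to a double bond. A six-membered carbon ring stays behind: C1-C4 rises to a double bond, C3-C2 rises to a double bond, and C4-C3 drops to a single bond.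

The saddle point and the minima on both sides were optimised at B3LYP-D3(BJ)/def2-SVP, and every other level here is a single point on those geometries. Anyone planning a route around this step wants a barrier, and a barrier always belongs to some level. How high is it at the geometry's own level? What do the three other levels give? How far does each differ from the geometry's own level?

One convention covers the figures: energies are given in electronic energy at B3LYP-D3(BJ)/def2-SVP in the gas phase, unless something else is named, and a barrier is counted from the reactant at its lowest located minimum. The geometry's own level puts the step at a 29.6 kcal/mol barrier in electronic energy above the reactant at its lowest located minimum at B3LYP-D3(BJ)/def2-SVP in the gas phase. The first single point gives a 34.8 kcal/mol barrier in electronic energy above the reactant at its lowest located minimum at PBE0-D3(BJ)/def2-SVP//B3LYP-D3(BJ)/def2-SVP in the gas phase. The second gives a 37.2 kcal/mol barrier in electronic energy above the reactant at its lowest located minimum at ωB97X-D/def2-SVP//B3LYP-D3(BJ)/def2-SVP in the gas phase. The third gives a 37.2 kcal/mol barrier in electronic energy above the reactant at its lowest located minimum at ωB97M-V/def2-TZVP//B3LYP-D3(BJ)/def2-SVP in the gas phase.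

Now the energy of the whole step, with the new ring and carbon dioxide as separate molecules. Losing carbon dioxide comes with a reaction energy of -11.3 kcal/mol in electronic energy between the separate, relaxed molecules of the two sides at B3LYP-D3(BJ)/def2-SVP in the gas phase. The first single point gives a reaction energy of -4.0 kcal/mol in electronic energy between the separate, relaxed molecules of the two sides at PBE0-D3(BJ)/def2-SVP//B3LYP-D3(BJ)/def2-SVP in the gas phase. Next comes a reaction energy of -7.2 kcal/mol in electronic energy between the separate, relaxed molecules of the two sides at ωB97X-D/def2-SVP//B3LYP-D3(BJ)/def2-SVP in the gas phase. The last of the four is a reaction energy of -8.6 kcal/mol in electronic energy between the separate, relaxed molecules of the two sides at ωB97M-V/def2-TZVP//B3LYP-D3(BJ)/def2-SVP in the gas phase.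

That leaves the differences in the barrier, taken in the same order of levels. Set against B3LYP-D3(BJ)/def2-SVP, PBE0-D3(BJ)/def2-SVP//B3LYP-D3(BJ)/def2-SVP raises the barrier, counted from the reactant at its lowest located minimum, by 5.2 kcal/mol, both in electronic energy in the gas phase. Next, set against B3LYP-D3(BJ)/def2-SVP, ωB97X-D/def2-SVP//B3LYP-D3(BJ)/def2-SVP raises the barrier, counted from the reactant at its lowest located minimum, by 7.6 kcal/mol, both in electronic energy in the gas phase. Finally, set against B3LYP-D3(BJ)/def2-SVP, ωB97M-V/def2-TZVP//B3LYP-D3(BJ)/def2-SVP raises the barrier, counted from the reactant at its lowest located minimum, by 7.6 kcal/mol, both in electronic energy in the gas phase.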